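How does this step get from its two molecules to its ring, and how high is its barrier?

Take the groups on the reacting atoms straight from the drawing: `N#CC/[CH:5]=[S+:2]/[O-:3].CC[C:7]#[C:6]C(=O)OC>>CC[C:7]1=[C:6](C(=O)OC)[C@H:5](CC#N)[S:2][O:3]1`. The step drawn here, read from left to right, is a 1,3-dipolar cycloaddition of a sulfine (a thiocarbonyl oxide) to an alkyne.

In the left-hand molecule, C5 carries one hydrogen and a cyanomethyl group, which is a methylene carbon bearing the cyano group, and a double bond joins C5 to S2. S2 bears O3 by a single bond; as drawn, S2 holds a formal positive charge and O3 a formal negative charge. The three reacting atoms of this molecule run C5, S2, O3 in a chain, with carbon at one end and oxygen at the other. In the alkyne, C6 and C7 share the triple bond. C6 carries the methyl ester group, attached through its carbonyl carbon, and C7 carries an ethyl group.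

Two bonds form in this step. C5-C6 joins the carbon end of the chain to the alkyne carbon with the ester group, and O3-C7 joins the oxygen end to the alkyne carbon with the ethyl group. C5-S2 drops to a single bond. C6-C7, triple in the alkyne, is a double bond as drawn in the product. At the saddle point the reacting atoms form a ring of five atoms.

The product holds a five-membered ring in which S2 lies between C5 and O3. Both formal charges are gone. C5 is now a stereocentre, drawn with one configuration, and keeps its hydrogen and the cyanomethyl group.

Electronic energies in the gas phase, barriers from the separated molecules; both levels on geometries from B3LYP-D3(BJ)/def2-SVP. This step's barrier is 14.9 kcal/mol at M06-2X/def2-TZVP and 14.1 kcal/mol at ωB97M-V/def2-TZVP: it moves by -0.8 kcal/mol. Among the 511 steps of its class computed alike the median move is -0.5 kcal/mol; between -1.1 kcal/mol and +0.2 kcal/mol lie eight of ten: this step lies inside that span. A small median move, -0.5 kcal/mol: on a next step of this class computed alike allow for 0.7 kcal/mol around the barrier at M06-2X/def2-TZVP with the median added: so near the sum came to the barrier at ωB97M-V/def2-TZVP in eight of ten or more of these steps. On this step itself 14.9 kcal/mol with the median added gives 14.4 kcal/mol, 0.3 kcal/mol from the 14.1 kcal/mol at ωB97M-V/def2-TZVP: within that allowance.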